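Student: What does this step do to its two molecules, and how far is its barrier corrected, with what margin for a further step of this sort?

Tutor: Begin with the groups on the reacting atoms in `C=[C:9]=[C:3](C)C.N=[C:5]=[O:4]>>[H]/N=[C:5]1/[O:4][C:3](C)(C)[C:9]1=C`: two methyl groups sit on C3, a methylene end sits on C9, and a nitrogen with its hydrogen sits on C5. Sorted by what happens to the bonds, this step stands with steps that start from two molecules, from a public data set, recomputed at one level, in which likewise a carbon-carbon bond forms, a carbon-oxygen bond forms, a carbon-carbon double bond becomes a single bond and a carbon-oxygen double bond becomes a single bond. The class takes in which changing bonds share an atom and leaves out all else in a structure; in size the members go up to 10 non-hydrogen atoms.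

One molecule is an allene: C9 is its central carbon, with a double bond to the methylene end and a double bond to C3. The other is isocyanic acid: C5 is its central carbon, with a double bond to the nitrogen and a double bond to O4, the terminal oxygen. Two bonds form. C9-C5 is a new bond, and it joins the central carbons of the two molecules. C3-O4 is a new bond, and it joins the dimethyl end of the allene to the oxygen. C3-C9 drops to a single bond, and C5-O4 drops to a single bond. At the saddle point the reacting atoms form a ring of four atoms. The product has a new ring through C3, O4, C5 and C9: C3 now bears O4 beside its methyl groups, C9 bears C5 and its double bond to the methylene end, and C5 bears O4, C9 and its double bond to the nitrogen.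

In this class two molecules meet at the saddle point; level, geometries and harmonic frequencies: B3LYP-D3(BJ)/def2-SVP, gas phase; both barriers count from the separated molecules. To the electronic barrier is added the change in zero-point energy, the energy that a molecule's vibrations keep even at absolute zero. This step's barrier goes from 40.3 kcal/mol in electronic energy to 41.2 kcal/mol with zero-point energy: by +0.9 kcal/mol. Four in five of 181 counted steps of the class show a correction from +0.1 kcal/mol to +2.0 kcal/mol, median +1.0 kcal/mol; this step's correction lies inside that range. The rule to carry over: electronic barrier plus 1.0 kcal/mol gives the barrier with zero-point energy, within 1.0 kcal/mol for at least four in five counted steps. Checked on this step itself: 41.3 kcal/mol from the rule, 41.2 kcal/mol from the calculation, a distance of 0.1 kcal/mol, inside the margin.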